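This case begins at the reactant end of the path, with two partners that share no bond: the silylene `Cl[Si:5]Cl` and the hydrosilane `COc1cccc([SiH:2](C)C)c1`. The reaction as drawn is `Cl[Si:5]Cl.COc1cccc([SiH:2](C)C)c1>>COc1cccc([Si:2](C)(C)[SiH:5](Cl)Cl)c1`. As drawn, from left to right, this step is an insertion of a silylene into the Si-H bond of a hydrosilane.

Read from the structures, Si5 carries two chlorine atoms and nothing else. Si2 carries four substituents: two methyl groups, H2 and a six-membered benzene ring. That ring also bears a methoxy group, placed meta to Si2. H2 is bonded to Si2 alone. In the drawn product `COc1cccc([Si:2](C)(C)[SiH:5](Cl)Cl)c1`, Si5 carries the two chlorine atoms, the former H2 and Si2, while Si2 keeps its two methyl groups and the ring. Three bonds are therefore involved: Si5-Si2 forms, Si5-H2 forms, and Si2-H2 breaks. H2 thus passes from Si2 to Si5, and Si5 goes from two substituents to four. The bonds to chlorine and to carbon stay as they are in the drawing, and so does the methoxy group.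

Open after this reading are two matters: how much energy the passage takes, and where along the path its highest point comes. Throughout this discussion, what follows is what follows is electronic energy at B3LYP-D3(BJ)/def2-SVP in the gas phase, with each barrier counted from the complex of the two partners, wherever nothing else is named. The bond orders are of Wiberg's kind, in the IAO basis and the charges are IAO charges.

Si5, Si2 and H2 are the atoms to look at. 3% of the way along the stretch of the path in which the bonds change, the electronic energy at B3LYP-D3(BJ)/def2-SVP in the gas phase lies 10.6 kcal/mol above the complex of the two partners; Si5-Si2 measures 2.80 Å (bond order 0.19), Si5-H2 measures 1.83 Å (0.32), Si2-H2 measures 1.54 Å (0.61).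

Where on this stretch does the transition state lie? The transition state is reached at 61% of the stretch of the path in which the bonds change.

How high does that point stand above the complex? The calculation gives it a barrier of 25.1 kcal/mol above the complex of the two partners, in electronic energy at B3LYP-D3(BJ)/def2-SVP in the gas phase. Beside that stands a barrier of 19.7 kcal/mol above the complex of the two partners, in electronic energy at ωB97M-V/def2-TZVP//B3LYP-D3(BJ)/def2-SVP in the gas phase.

How far have the bond changes come at the transition state? Judged by how far the bond changes have come at the transition state, 61% on average (under 40% early, over 60% late), the transition state is late; the per cent of the stretch says where it lies on the way, which is another measure. The path runs in one stage.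

Beyond the transition state, H2 is again the atom to look at, with its bonds to Si5 and Si2. 76% of the way along the stretch of the path in which the bonds change, the electronic energy at B3LYP-D3(BJ)/def2-SVP in the gas phase lies 22.6 kcal/mol above the complex of the two partners; Si5-Si2 measures 2.39 Å (bond order 0.72), Si5-H2 measures 1.57 Å (0.80), Si2-H2 measures 2.13 Å (0.11).

The path goes on beyond the point at 76% of that stretch: the energy there is still 47.3 kcal/mol above the minimum at the product end of the path. The calculation gives a -24.7 kcal/mol reaction energy between the minima at the two ends of the path, in electronic energy at B3LYP-D3(BJ)/def2-SVP in the gas phase.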